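Bonds to be made and broken in `C[C:5](C)=[C:2](O)[C:9](=O)[C:1]#N>>C[C:5]1(C)[C:9](=O)[C:2]1(O)[C:1]#N`: C2-C1 and C9-C5 form, C9-C1 breaks. A class means here the same pattern of bonds that form, break or change their order, between the same elements; its members are steps of two public data sets, computed anew.

The reactant is an open-chain enol. C5 carries two methyl groups and is joined by a double bond to C2. C2 carries a hydroxyl group, and its remaining bond goes to C9. C9 is a carbonyl carbon, double-bonded to its oxygen, and its other single bond goes to C1. C1 is the carbon of a cyano group, triple-bonded to nitrogen. So the cyano group is attached to the carbonyl carbon, the hydroxyl group is attached to the neighbouring alkene carbon, and the four labelled carbons make one unbranched row: C5, C2, C9, C1. The hydroxyl hydrogen is the one hydrogen outside the methyl groups.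

Every bond that changes joins carbon to carbon. The two oxygens, the nitrogen and the two methyl groups keep the partners they have, and C2 stays bonded to C9. C2-C5 drops to a single bond. The cyano group changes carbon, leaving C9 for C2, while C5 gains C9 as a new neighbour.

Between the two ends lies a saddle point at which the reacting atoms form a ring of four atoms.

The product is a cyclopropanone: its new three-membered ring is made of C2, C5 and C9, with the ketone carbonyl at C9, the two methyl groups at C5, and the hydroxyl and cyano groups now both on C2.

Both barriers are electronic energies in the gas phase, counted from the minimum at the reactant end of the path, on geometries from B3LYP-D3(BJ)/def2-SVP. At M06-2X/def2-TZVP this step's barrier is 84.3 kcal/mol, at ωB97M-V/def2-TZVP 84.1 kcal/mol: a move by -0.2 kcal/mol. Of its class 256 steps are computed alike: for them that move has a median of +0.8 kcal/mol, and eight of ten lie between -0.4 kcal/mol and +2.1 kcal/mol: this step lies inside that span. In eight of ten or more of these steps the class's median, added to the barrier at M06-2X/def2-TZVP, gave the barrier at ωB97M-V/def2-TZVP to within 1.3 kcal/mol: on a next step of the class computed alike allow for that much. This step's own sum, 85.1 kcal/mol, misses its barrier at ωB97M-V/def2-TZVP by 1.0 kcal/mol: within the allowance; taken as it is, the barrier at M06-2X/def2-TZVP misses that at ωB97M-V/def2-TZVP by 0.2 kcal/mol; this step is one of the 256 steps counted.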